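`C[C@@H:9]1[CH:6]=[C:1](c2ccccn2)[CH2:3][N:8]=[N:7]1`

Look at what sits on the reacting atoms in this reaction as drawn, the methyl group on C9 and the pyridine ring on C1: `C[C@@H:9]1[CH:6]=[C:1](c2ccccn2)[CH2:3][N:8]=[N:7]1>>C/[CH:9]=[CH:6]\[C:1](c1ccccn1)=[CH2:3].[N:8]#[N:7]`.

As drawn, from left to right, this step is a retro-Diels-Alder loss of dinitrogen from a 3,6-dihydropyridazine to a diene.

What is the reactant, then? It is a six-membered ring of four carbons and two nitrogens, and you walk round it as C9, C6, C1, C3, N8, N7. The two nitrogens are neighbours, joined by the N8-N7 double bond. C9 is the stereocentre of the molecule: it carries the methyl group and a hydrogen, and it is bonded to N7 and C6. C3 is a methylene group bonded to N8. Between these two carbons lies the C6-C1 double bond. C6 carries one hydrogen, and C1 carries the pyridine ring, attached through the carbon next to the pyridine nitrogen. Which atoms of that ring take part? None of them carries a label, and none of its bonds is on the list of changes.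

What has to happen? C9-N7 breaks and C3-N8 breaks, and both nitrogens leave the ring as one unit. N8-N7 rises to a triple bond, and that unit is dinitrogen, the second product. In the carbon chain, C9-C6 rises to a double bond, C1-C3 rises to a double bond, and C6-C1 drops to a single bond. The diene is open-chain: C3 is now a terminal methylene, and the methyl group on C9 stands cis to C1 across the new C9-C6 double bond as drawn.

Barriers from the reactant at its lowest located minimum, in electronic energy, in the gas phase, on geometries optimised at B3LYP-D3(BJ)/def2-SVP.

15.3 kcal/mol at B3LYP/def2-SVP, 14.8 kcal/mol at B3LYP-D3(BJ)/def2-SVP: this step's barrier moves by -0.5 kcal/mol between the two.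

That move has a median of -0.2 kcal/mol in its class (326 steps computed alike) and runs from -0.8 kcal/mol to +0.4 kcal/mol in eight of ten: this step lies inside that span.

The class's median move, -0.2 kcal/mol, is small: what counts on a next step of this class computed alike is the allowance: the barrier at B3LYP/def2-SVP with the median added came within 0.6 kcal/mol of the barrier at B3LYP-D3(BJ)/def2-SVP in eight of ten or more of these steps.

For this step the sum is 15.1 kcal/mol and the barrier at B3LYP-D3(BJ)/def2-SVP 14.8 kcal/mol: 0.3 kcal/mol apart, within the allowance.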